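Student: Which bonds have to be made and broken in `C[Si:4](C)(C)[C:6](C1CCC1)=[O:2]>>C[Si:4](C)(C)[O:2][C:6]C1CCC1`?

Tutor: One bond has to be made, Si4-O2, and one has to be broken, Si4-C6. As drawn, from left to right, this step is a 1,2-shift of silicon from carbon to oxygen in an acylsilane. Start on the left, with a single neutral molecule. Its carbonyl carbon, C6, bears a cyclobutyl group and a trimethylsilyl group, and Si4 is the silicon of that group. The oxygen O2 is terminal here: its one partner is C6, through a double bond. The carbon of the ring that is bonded to C6 carries one hydrogen. Now look at the right, where there is again one neutral molecule, this time a siloxycarbene. The trimethylsilyl group is bonded to O2 through the new Si4-O2 bond. O2 now bridges Si4 and C6 with two single bonds, and C6-O2 drops to a single bond. C6 has lost its bond to silicon and has received no new partner in its place. As drawn, it ends with two bonds and carries no hydrogen, so two of its valence electrons stand outside any bond. That divalent carbon is the carbene centre of the product, and it is attached to the oxygen that now holds the silicon.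

The class is one in which one molecule becomes another; both reaction energies are taken between the reactant and the product, each at its lowest located minimum, the reactant side's energy being taken off the product side's; the geometries, the harmonic frequencies and the energies all come from one level, B3LYP-D3(BJ)/def2-SVP in the gas phase. The correction of this step is -0.9 kcal/mol: its reaction energy is 30.7 kcal/mol in electronic energy and 29.8 kcal/mol with zero-point energy. With the count of molecules unchanged no vibration is won from free motion or lost to it; each vibration holds zero-point energy even at absolute zero, and the correction comes from how stiff the vibrations are on either side. Leaving the class aside and counting all 14,077 computed steps in which one molecule becomes another, none larger than 26 non-hydrogen atoms, the middle one of the corrections is 0.0 kcal/mol; four in five stay between -0.9 kcal/mol and +1.8 kcal/mol; for a step whose class is not counted, that gives: the electronic reaction energy as it stands, margin 1.8 kcal/mol. Within the class, over 105 counted steps, the correction has its median at -0.7 kcal/mol; -0.9 kcal/mol to -0.3 kcal/mol holds four of five; the step told here stands at the lower end of that range. For a further step of the class: take 0.7 kcal/mol off its electronic reaction energy to obtain the one with zero-point energy; margin 0.4 kcal/mol, as far as that range reaches from the median; such a margin covers the correction alone and says nothing of how accurate either reaction energy is. Worked on this step, the rule by the count of molecules keeps 30.7 kcal/mol; computed: 29.8 kcal/mol; 0.9 kcal/mol apart, inside the count's margin of 1.8 kcal/mol. The class's rule yields 30.7 kcal/mol less 0.7 kcal/mol, that is 30.0 kcal/mol, and leaves 0.2 kcal/mol to the computed 29.8 kcal/mol: inside the class's margin of 0.4 kcal/mol; on this step the class's rule is the closer of the two.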